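The cyano member: `N#C[C:5]([CH:1]=[CH2:2])=[CH2:8].N#C[C:6]#[C:7]C#N>>N#C[C:5]1=[CH:1][CH2:2][C:6](C#N)=[C:7](C#N)[CH2:8]1`. The methyl member: `C[C:5]([CH:1]=[CH2:2])=[CH2:8].N#C[C:6]#[C:7]C#N>>C[C:5]1=[CH:1][CH2:2][C:6](C#N)=[C:7](C#N)[CH2:8]1`.

Read from left to right, both reactions drawn here are of one class: each is a Diels-Alder reaction with an alkyne as the dienophile.

One group separates the two structures: C5 carries a cyano group in the cyano member and a methyl group in the methyl member. Each diene is a chain of four carbons, C2, C1, C5 and C8, with the double bonds C2-C1 and C5-C8 joined through C1-C5. The partner is the same in both reactions: dicyanoacetylene, whose triple bond C6-C7 has a cyano group on each of its two carbons. In both reactions two bonds form, C2-C6 and C8-C7, and no bond is drawn as breaking. C2-C1 and C5-C8 each drop to a single bond, C1-C5 rises to a double bond, and C6-C7 goes from a triple to a double bond. The varied group stands on an inner carbon of the diene: C5 forms no new bond of its own, and it is bonded directly to C8, a diene end that forms one. Each product is a six-membered carbon ring, C1, C2, C6, C7, C8, C5, with methylene groups at C2 and C8; the partner's cyano groups stay on C6 and C7, and the varied group stays on C5.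

All barriers here come from one level, B3LYP-D3(BJ)/def2-SVP, in the gas phase; which barrier is the lower is said only for gaps over 1.0 kcal/mol; both members' barriers are counted from the separated molecules; one set of geometries, from B3LYP-D3(BJ)/def2-SVP, serves both kinds of energy, and the harmonic frequencies come from there too; a free energy here means 298.15 K and an ideal gas at 1 atm for every molecule; two freely moving molecules have become one body at the saddle point, which trades translation and rotation for vibration, and the free energy counts this trade where the electronic energy does not.

For the cyano member the barrier in electronic energy is 13.8 kcal/mol, for the methyl member it is 10.8 kcal/mol; the methyl member's is the lower by 3.0 kcal/mol.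

In free energy, the cyano member has a barrier of 25.5 kcal/mol and the methyl member one of 21.8 kcal/mol: the methyl member has the lower barrier, by 3.7 kcal/mol.

The change from electronic energy to free energy moves the cyano member's barrier by +11.7 kcal/mol and the methyl member's by +11.0 kcal/mol; the gap between the two, counted as the methyl member's barrier less the cyano member's, changes from -3.0 kcal/mol to -3.7 kcal/mol, by 0.7 kcal/mol.

Across 97 counted pairs of 133 reactions in this class, a gap moves by 0.3 kcal/mol in the median where a barrier moves by 12.4 kcal/mol (sizes alone), and by 0.7 kcal/mol or less in eight pairs of ten; the order that is called in electronic energy, in 62 pairs, stands in free energy in 57, is turned round in none and is too close to call in 5; the count takes in this pair too.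

With a further pair of the class in view, the gap in electronic energy stands for the gap in free energy, give or take 0.7 kcal/mol in eight cases of ten; the barriers themselves move at least twice as far: 12.4 kcal/mol in the median against 0.3 kcal/mol; what is counted is what the change of the kind of energy does to a pair's gap, not the error of the harmonic treatment.

For this pair the gap's move is 0.7 kcal/mol: within the 0.7 kcal/mol that covers eight cases of ten; and the order stands: the lower barrier is the methyl member's in electronic energy and in free energy.

How often such an estimate holds was counted on some computed cases of the class; for further cases it may hold less often.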